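As drawn, the reaction `[O:9]=[N+:8]=[CH-:2].N[C:6]#[N:5]>>N[c:6]1[n:5][cH:2][n:8][o:9]1` joins a three-atom partner, `[CH-:2]=[N+:8]=[O:9]`, to the nitrile of `[N:5]#[C:6]N`. Two new bonds are needed: C2-N5 forms and C6-O9 forms, and the reacting atoms make a ring of five. C6 carries an amino group in both members. The one change sits on C2, an atom that itself receives a new bond: hydrogen in the first member, methyl in the second, `C[C-]=[N+]=O`, which gives `Cc1noc(N)n1` where the first gives `Nc1ncno1`.

From the structures alone, the forecaster reasoned that the three-atom partner must bend at its substituted carbon on the way to the ring, and that a methyl group there would make this bending costlier. It reasoned that the methyl group would push some electron density into that partner, but it expected this to help the reaction only slightly against a nitrile that already bears an amino group. The forecaster thought that the methyl group would also bind the two partners somewhat more firmly before reaction, and that this would add to a barrier counted from their complex.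

For the energies, the level is ωB97M-V/def2-TZVP//B3LYP-D3(BJ)/def2-SVP in the gas phase and the energies are given in electronic energy, unless something else is named; a barrier is counted from the complex of the two partners. On the two barriers: the blind forecast that the hydrogen member would have the lower barrier does not hold: the barrier in electronic energy above the complex of the two partners at ωB97M-V/def2-TZVP//B3LYP-D3(BJ)/def2-SVP in the gas phase for the hydrogen member, 20.4 kcal/mol, and that for the methyl member, 20.8 kcal/mol, are about the same. The calculation further gives that the barrier in electronic energy above the complex of the two partners at ωB97M-V/def2-TZVP//B3LYP-D3(BJ)/def2-SVP in the gas phase of the methyl member and that of the hydrogen member lie 0.4 kcal/mol apart, which counts as about the same.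

Next comes the transition state of each member; here by bond order is meant the Wiberg bond order in the IAO basis, by charge the IAO charge, at B3LYP-D3(BJ)/def2-SVP. According to the calculation, the transition state is early in both members. For the two forming bonds and for the oxygen end, the calculation finds that the two members are about the same in the share of its change in bond order that C2-N5 has made, the share of its change in bond order that C6-O9 has made, the charge on O9 and the charge on C6, all at the transition state. The substituent stands on C2. There the calculation gives that the charge on C2 at the transition state of the methyl member, 0.14 e, is more positive than that at the transition state of the hydrogen member, -0.05 e. The bonding partner of that carbon is N5, where the charge on N5 at the transition state of the methyl member, -0.35 e, is more negative than that at the transition state of the hydrogen member, -0.32 e. At the end of the step, the calculation gives that the reaction energy in electronic energy between the minima at the two ends of the path at ωB97M-V/def2-TZVP//B3LYP-D3(BJ)/def2-SVP in the gas phase for the hydrogen member, -60.2 kcal/mol, is lower than that for the methyl member, -57.6 kcal/mol. At the level of the geometries themselves the calculation gives a barrier for the hydrogen member of 18.5 kcal/mol in electronic energy above the complex of the two partners at B3LYP-D3(BJ)/def2-SVP in the gas phase. Beside it stands a barrier for the methyl member of 20.4 kcal/mol in electronic energy above the complex of the two partners at B3LYP-D3(BJ)/def2-SVP in the gas phase.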